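Notes to self on this step: `N#C[C-:6]([N+:4](C1CC1)=[CH2:1])[C:9](C1CC1)=[O:8]>>N#C[C:6]1=[C:9](C2CC2)[O:8][CH2:1][N:4]1C1CC1`. C6 carries the cyano group and the drawn minus sign, and it sits between N4 and C9. N4 carries the drawn plus sign, a cyclopropyl group and the methylene end C1. C9 carries the second cyclopropyl group and the carbonyl oxygen O8.

The step drawn here, read from left to right, is a ring closure of an acyl azomethine ylide to a 4-oxazoline. The product holds a five-membered ring. One new bond is needed: C1-O8 forms. In the drawing, N4-C1 drops to a single bond, C9-O8 drops to a single bond, and C6-C9 rises to a double bond.

Open questions for the saddle point. How far apart are C1 and O8 there? How far has the new bond come? Where do N4-C1, C9-O8 and C6-C9 stand at that moment? How does the charge on the two closing ends shift? And how high is the climb, and where does the step end?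

The charges are IAO charges and the bond orders are of Wiberg's kind, in the IAO basis, at B3LYP-D3(BJ)/def2-SVP. The optimised saddle point has C1-O8 at 2.02 Å at the transition state, against C1-O8 at 1.46 Å at the product end of the path. The new bond stands at a C1-O8 bond order of 0.38 at the transition state, and C1-O8 has made 35% of its change in bond order. The bonds of the old framework show a C6-C9 bond order of 1.34, an N4-C1 bond order of 1.44 and a C9-O8 bond order of 1.41. The transition state is early, and along the path the bonds change in one stage.

Now the closing ends. The methylene carbon has a charge of -0.19 e on C1 at the reactant end of the path and a charge of -0.01 e on C1 at the transition state. The oxygen has a charge of -0.50 e on O8 at the reactant end of the path and a charge of -0.46 e on O8 at the transition state.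

Energies next. What follows is electronic energy with zero-point energy at ωB97M-V/def2-TZVP on geometries from B3LYP-D3(BJ)/def2-SVP in the gas phase, with each barrier counted from the reactant at its lowest located minimum, wherever nothing else is named. The calculation gives this step a 7.8 kcal/mol barrier above the reactant at its lowest located minimum, in electronic energy with zero-point energy at ωB97M-V/def2-TZVP//B3LYP-D3(BJ)/def2-SVP in the gas phase. At the end of the path stands a reaction energy of -9.5 kcal/mol between the reactant and the product, each at its lowest located minimum, in electronic energy with zero-point energy at ωB97M-V/def2-TZVP//B3LYP-D3(BJ)/def2-SVP in the gas phase.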